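`C[C:8]1=[C:3](F)[CH2:9][N:4]=[N:1][CH2:7]1>>C[C:8]([C:3](F)=[CH2:9])=[CH2:7].[N:4]#[N:1]`

`C[C:8]1=[C:3](C=O)[CH2:9][N:4]=[N:1][CH2:7]1>>C[C:8]([C:3](C=O)=[CH2:9])=[CH2:7].[N:4]#[N:1]`

The pair shown is made of two reactions of a single class: each time, from left to right as drawn, a retro-Diels-Alder loss of dinitrogen from a 3,6-dihydropyridazine to a diene.

Single change between the two: the group on C3, a fluorine atom in the fluoro member, a formyl group in the formyl member. For both members the left-hand side is one molecule, a six-membered ring running C8, C3, C9, N4, N1, C7, with double bonds between C3 and C8 and between N4 and N1. The right-hand side is two molecules: an open-chain diene carrying the changed group, and dinitrogen made of N1 and N4. Two bonds break, C9-N4 and C7-N1, so the ring is gone. C3-C8 drops to a single bond. C9-C3 and C8-C7 each rise to a double bond. N1-N4 rises to a triple bond. The changed group sits on C3 on both sides: on an atom whose own bonds C3-C8 and C9-C3 change, and next to C9, an end of the broken C9-N4 bond. C7 and the two nitrogens lie further off.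

A reaction energy is, for both members, the difference between the separate, relaxed molecules of the two sides, left-hand side subtracted from right-hand side; neither the kind of energy nor the medium changes: each number is an electronic reaction energy in the gas phase; the same structures, those optimised at B3LYP-D3(BJ)/def2-SVP, are used at both levels; lower means further towards the negative; at 1.0 kcal/mol or less apart, two reaction energies are too close to call.

The fluoro member has a reaction energy of -39.9 kcal/mol at M06-2X/def2-TZVP, the formyl member one of -34.3 kcal/mol: a difference of 5.6 kcal/mol, and the fluoro member lies lower.

At ωB97M-V/def2-TZVP, -38.9 kcal/mol is computed as the reaction energy of the fluoro member, -33.4 kcal/mol as that of the formyl member, so that the fluoro member lies 5.5 kcal/mol lower.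

The difference, the formyl member's reaction energy less the fluoro member's, is itself a reaction energy: that of a formal exchange, the formyl member's reaction run forwards and the fluoro member's run backwards.

As the level changes, the fluoro member's reaction energy shifts by +1.0 kcal/mol, the formyl member's by +0.9 kcal/mol: the difference goes from +5.6 kcal/mol to +5.5 kcal/mol, a change of 0.1 kcal/mol.

For 315 counted pairs from 253 reactions of the class, this change of level shifts a reaction energy by 1.2 kcal/mol and the difference within a pair by 0.3 kcal/mol, median sizes; in eight pairs out of ten the difference changes by at most 0.6 kcal/mol; ranking is possible at M06-2X/def2-TZVP for 227 pairs: at ωB97M-V/def2-TZVP the ranking comes out the same in 211, opposite in none, too close to call in 16; this pair was itself counted for the class.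

Given a further pair from this class, estimate the difference at ωB97M-V/def2-TZVP by the one at M06-2X/def2-TZVP; eight times out of ten the two lie within 0.6 kcal/mol; the ranking is kept in 211 of 227 ranked pairs; one reaction energy alone shifts by 1.2 kcal/mol in the median, at least double the 0.3 kcal/mol of a difference; whether either level is right in itself, these counts do not say.

Carried over unchanged, this pair's difference would be off by 0.1 kcal/mol, within the 0.6 kcal/mol allowed; and the fluoro member keeps the lower reaction energy from M06-2X/def2-TZVP to ωB97M-V/def2-TZVP.

How often such an estimate holds was counted on some computed cases of the class; for further cases it may hold less often.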